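Look first at the groups around the reacting atoms in `COCc1cc[c:9]([O:6]/[C:5](C(F)(F)F)=[N:4]/C)cc1>>COCc1cc[c:9]([N:4](C)[C:5](C(F)(F)F)=[O:6])cc1`: C5 carries a trifluoromethyl group, N4 carries a methyl group, and C9 is a carbon of a benzene ring.

The step drawn here, read from left to right, is a Chapman rearrangement.

The starting material, `C/[N:4]=[C:5](/[O:6][c:9]1ccc(COC)cc1)C(F)(F)F`, is one molecule, and the reacting atoms form a chain from the ring to the methyl group: C9, O6, C5, N4. O6 is a bridging oxygen with two single bonds, one to the ring carbon C9 and one to C5. C5 carries no hydrogen; its three partners are O6, N4 and the carbon of the trifluoromethyl group, which holds three fluorines. N4 has two neighbours, C5 through the double bond and the carbon of its methyl group.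

Opposite C9 on the ring stands a methoxymethyl group: a methylene carbon on the ring, then an oxygen, then a methyl group. The four remaining ring carbons each carry a hydrogen. The methoxymethyl group is bonded to none of the reacting atoms, and none of its bonds changes. No bond changes in the trifluoromethyl group or the methyl group on N4 either: each stays on the atom that bears it.

Four bonds change in the one step. C9-N4 forms, a new bond between the ring and the nitrogen. C9-O6 breaks. O6-C5 rises to a double bond, and C5-N4 drops to a single bond. Both sides of the arrow hold the same atoms.

What is new in the product, `COCc1cc[c:9]([N:4](C)[C:5](=[O:6])C(F)(F)F)cc1`, is the amide: N4 bears three carbons, namely C9, C5 and the methyl carbon, and O6 is a carbonyl oxygen on C5.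

B3LYP-D3(BJ)/def2-SVP, gas phase, for energies, geometries and harmonic frequencies alike; in this class one molecule passes through the saddle point, and both barriers count from the reactant at its lowest located minimum. Added here is the change in zero-point energy, the energy that a molecule's vibrations keep even at absolute zero. In electronic energy 43.8 kcal/mol, with zero-point energy 42.0 kcal/mol: this reaction's correction comes to -1.8 kcal/mol. Four in five of 127 counted reactions of the class show a correction from -1.9 kcal/mol to -1.4 kcal/mol, median -1.7 kcal/mol. Taking 1.7 kcal/mol off the electronic barrier of each of these reactions gave the one with zero-point energy to within 0.3 kcal/mol in at least four cases in five: the margin to keep. For this reaction the median correction gives 42.1 kcal/mol, the computed barrier 42.0 kcal/mol: a gap of 0.1 kcal/mol, inside the margin.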